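`CC(=O)C[S:4]C.CC(C)[CH2:7][Br:6]`

Let us start with what is on the board. S4 is a neutral sulfur with two carbons on it: a methyl group on one side, and on the other a methylene whose next neighbour is a ketone carbonyl. C7 is a methylene too. It carries Br6 and is joined to a carbon with two methyl groups. Written out, the step is `CC(=O)C[S:4]C.CC(C)[CH2:7][Br:6]>>CC(=O)C[S@@+:4](C)[CH2:7]C(C)C.[Br-:6]`. As drawn, from left to right, this step is a bimolecular alkylation of a sulfide by an alkyl halide to a sulfonium salt. Two bonds change, and C7 is the atom they share: S4-C7 forms and C7-Br6 breaks. On the right-hand side S4 has three carbons and a positive charge, and Br6 stands alone as a bromide anion.

What should we expect from these structures alone? The forecaster expected the whole change to run in a single stage. It reasoned that the ketone should make S4 a somewhat weaker nucleophile and should raise the barrier. The forecaster reasoned that the isopropyl branch beside C7 should add to the barrier as well. Bromide should be a good leaving group, and that should help. The forecaster expected C7-Br6 to change first, since C7 would have to flatten and bromide would have to begin to depart before the sulfide could come close. The forecaster judged that the transition state would be central.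

Now for the calculation. Our ground rules: the level is B3LYP-D3(BJ)/ma-def2-SVP (with p functions on hydrogen) in a conductor-like polarizable continuum model of acetonitrile and the energies are given in electronic energy, unless something else is named; a barrier is counted from the complex of the two partners; the geometries were optimised in that medium too. The bond orders are of Wiberg's kind, in the IAO basis.

Let us watch the distances from C7 to S4 and to Br6: 24% into the stretch of the path in which the bonds change, the electronic energy at B3LYP-D3(BJ)/ma-def2-SVP (with p functions on hydrogen) in a conductor-like polarizable continuum model of acetonitrile stands at 14.4 kcal/mol above the complex of the two partners; S4-C7 is 2.81 Å long (bond order 0.12), C7-Br6 is 2.34 Å long (0.71).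

Where does the transition state lie? The transition state lies at 47% of the stretch of the path in which the bonds change. The blind forecast that the transition state would be central holds: the two forming and breaking bonds have made 44% of their change in bond order at the transition state, on average: by that measure (under 40% early, over 60% late) it is central; where it lies on the way, in per cent of the stretch, is another measure.

How high is the transition state? The calculation gives a barrier of 23.3 kcal/mol in electronic energy above the complex of the two partners at ωB97M-V/def2-TZVP//B3LYP-D3(BJ)/ma-def2-SVP (with p functions on hydrogen) in a conductor-like polarizable continuum model of acetonitrile. The path itself has a barrier of 17.2 kcal/mol in electronic energy above the complex of the two partners at B3LYP-D3(BJ)/ma-def2-SVP (with p functions on hydrogen) in a conductor-like polarizable continuum model of acetonitrile. The blind forecast of 26.0 kcal/mol for the barrier in electronic energy above the complex of the two partners at B3LYP-D3(BJ)/ma-def2-SVP (with p functions on hydrogen) in a conductor-like polarizable continuum model of acetonitrile was 8.8 kcal/mol too high.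

On the sequence of the two bonds, the blind forecast that C7-Br6 would change before S4-C7 along the path has the numbers leaning in its favour: the bond orders put C7-Br6 ahead, though the lead is not wide enough on every measure for a firm call. The forecast that the path would run in one stage holds: along the path the bonds change in one stage.

Now S4 and Br6 once more, each measured from C7: 96% into the stretch of the path in which the bonds change, the electronic energy at B3LYP-D3(BJ)/ma-def2-SVP (with p functions on hydrogen) in a conductor-like polarizable continuum model of acetonitrile stands at 3.8 kcal/mol above the complex of the two partners; S4-C7 is 2.00 Å long (bond order 0.85), C7-Br6 is 3.04 Å long (0.05).

At 96% of that stretch the path is not yet at its end: the energy there lies 8.3 kcal/mol above the minimum at the product end of the path. The step has a -4.5 kcal/mol reaction energy in electronic energy between the minima at the two ends of the path at B3LYP-D3(BJ)/ma-def2-SVP (with p functions on hydrogen) in a conductor-like polarizable continuum model of acetonitrile.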